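`CCC[C:2]#[C:8][CH2:9][O:5][S:7]C(C)(C)C`

C2-S7 has to form and C9-O5 has to break, and the step that asks for this stands on our board as `CCC[C:2]#[C:8][CH2:9][O:5][S:7]C(C)(C)C>>CCC[C:2](=[C:8]=[CH2:9])[S@:7](C(C)(C)C)=[O:5]`. As drawn, from left to right, this step is a [2,3]-sigmatropic rearrangement of a propargylic sulfenate to an allenyl sulfoxide.

Let us read the left side atom by atom. C2 carries the propyl chain and is triple-bonded to C8, C8 is joined to the methylene carbon C9, C9 to O5 and O5 to S7, and S7 bears the tert-butyl group. On the right side, C2 holds S7 directly, S7 holds O5 as well as the tert-butyl group, and C9 has no bond to O5. C2-C8 is drawn triple on the left and double on the right, while C8-C9 and O5-S7 are drawn single on the left and double on the right. We take the saddle point and the minima on both sides as optimised at B3LYP-D3(BJ)/def2-SVP, and at that saddle point the reacting atoms form a ring of five atoms. Every other level we use is a single point on those geometries.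

Three questions stay open. How high is the barrier? How far does that number differ from one level to the next? And on which side of zero does the reaction energy come out at each level?

Unless something else is named, barriers are counted from the reactant at its lowest located minimum and given in electronic energy, in the gas phase, at B3LYP-D3(BJ)/def2-SVP.

We start with the shifts, and with the level that carries the same functional name as the geometry's own. Going from B3LYP-D3(BJ)/def2-SVP to B3LYP/6-31G(d)//B3LYP-D3(BJ)/def2-SVP, in electronic energy in the gas phase, moves the barrier, counted from the reactant at its lowest located minimum, by 0.1 kcal/mol: the two values count as about the same (this shift includes the effect of dropping the dispersion correction). Then we take the two levels that share one basis set, one functional after the other. Going from B3LYP-D3(BJ)/def2-SVP to PBE0-D3(BJ)/def2-TZVP//B3LYP-D3(BJ)/def2-SVP, in electronic energy in the gas phase, lowers the barrier, counted from the reactant at its lowest located minimum, by 4.5 kcal/mol. Now the second of that pair. Going from B3LYP-D3(BJ)/def2-SVP to ωB97X-D/def2-TZVP//B3LYP-D3(BJ)/def2-SVP, in electronic energy in the gas phase, moves the barrier, counted from the reactant at its lowest located minimum, by 0.8 kcal/mol: the two values count as about the same.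

With the shifts on the board, we write down the barriers themselves. In the calculation, with the saddle point and the minima on both sides kept as optimised at B3LYP-D3(BJ)/def2-SVP, the barrier in electronic energy above the reactant at its lowest located minimum in the gas phase comes to 22.4 kcal/mol at B3LYP-D3(BJ)/def2-SVP, 22.5 kcal/mol at B3LYP/6-31G(d), 17.9 kcal/mol at PBE0-D3(BJ)/def2-TZVP and 23.2 kcal/mol at ωB97X-D/def2-TZVP.

At the end of the path stands `C=C=C(CCC)[S@@](=O)C(C)(C)C`, and we ask where it lies against `CCCC#CCOSC(C)(C)C`. The calculation gives a reaction energy of 3.2 kcal/mol at B3LYP-D3(BJ)/def2-SVP in the gas phase, in electronic energy, between the reactant and the product, each at its lowest located minimum. Next comes a reaction energy of 4.0 kcal/mol at B3LYP/6-31G(d)//B3LYP-D3(BJ)/def2-SVP in the gas phase, in electronic energy, between the reactant and the product, each at its lowest located minimum. Then we write up a reaction energy of -7.7 kcal/mol at PBE0-D3(BJ)/def2-TZVP//B3LYP-D3(BJ)/def2-SVP in the gas phase, in electronic energy, between the reactant and the product, each at its lowest located minimum. The final entry on the board is a reaction energy of -4.8 kcal/mol at ωB97X-D/def2-TZVP//B3LYP-D3(BJ)/def2-SVP in the gas phase, in electronic energy, between the reactant and the product, each at its lowest located minimum.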